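Which bonds are made and broken in `C[N:8]([NH:4]O)[CH:5](C)[CH3:9]>>C/[N+:8](=[N:4]/O)[CH-:5]C.[CH4:9]`, and how high is the barrier of this step?

The steps classed with this one are steps that start from one molecule, taken from a public data set and computed anew; they share one pattern of bonds with it: a carbon-hydrogen bond forms, a carbon-carbon bond breaks, a hydrogen-nitrogen bond breaks and a nitrogen-nitrogen single bond becomes a double bond. Of a structure only the changing bonds, and which of them have an atom in common, decide on membership; 10 non-hydrogen atoms is the largest member's size.

In this step C9-H4 forms, while C5-C9 and N4-H4 break. The reactant is a neutral, open-chain hydrazine. Its nitrogen N8 carries a methyl group, an isopropyl group attached through C5, and the second nitrogen N4. N4 carries a hydroxy group and the hydrogen H4. C5 is the central carbon of the isopropyl group: it bears one hydrogen, an unlabelled methyl group and the methyl carbon C9. In the reactant, H4 and C9 are separated by the chain of N4, N8 and C5. H4 leaves a nitrogen and C9 leaves a carbon, and the two atoms join each other in a molecule of methane, which consists of C9, its three original hydrogens and H4. The other product is new in its nitrogen-nitrogen double bond and in its two formal charges: N8 bears a positive charge, and C5 bears a negative charge along with one hydrogen and one methyl group. N4 now bears the hydroxy group as its only substituent beside the double bond.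

In this class one molecule passes through the saddle point; its barriers here are measured from the minimum at the reactant end of the path, at B3LYP-D3(BJ)/def2-SVP, gas phase, on that level's own geometries and harmonic frequencies. To the electronic barrier is added the change in zero-point energy, the energy that a molecule's vibrations keep even at absolute zero. This step's barrier: 68.8 kcal/mol in electronic energy, 63.3 kcal/mol with zero-point energy; the correction is -5.5 kcal/mol. 51 steps of the class are counted: their median correction is -5.3 kcal/mol, and four of five run from -6.0 kcal/mol to -4.7 kcal/mol; this step's correction lies inside that range. The rule to carry over: electronic barrier less 5.3 kcal/mol gives the barrier with zero-point energy, within 0.7 kcal/mol for at least four in five counted steps. Here: 63.5 kcal/mol with the median correction, 63.3 kcal/mol by the calculation: 0.2 kcal/mol apart, inside the margin.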